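In `N#Cc1cccc([C:5]#[N+:4][CH-:1][C:7](C(F)(F)F)=[O:2])c1>>N#Cc1cccc(-[c:5]2[n:4][cH:1][c:7](C(F)(F)F)[o:2]2)c1`, the one bond to be made is C5-O2, and none has to be broken. Around that new bond the drawing rearranges: C7-O2 drops to a single bond, C1-C7 rises to a double bond, and C5-N4, drawn triple in the reactant, drops to a double bond. The reactant bears a formal positive charge on N4 and a formal negative charge on C1. C5 carries the benzene ring with its cyano group, and C7 carries the trifluoromethyl group and the oxygen O2. The chain C5, N4, C1, C7, O2 is open in the reactant, and the new bond joins its two ends, so a five-membered ring stands in the product. The cyano group and the trifluoromethyl group keep their drawn bonds on both sides of the arrow. As drawn, from left to right, this step is a ring closure of a C-acyl nitrile ylide to an oxazole.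

The saddle point of this closure and the minima on both sides were optimised at B3LYP-D3(BJ)/def2-SVP; M06-2X/def2-TZVP and ωB97X-D/6-311+G(d,p) enter as single points on those geometries. How high is the barrier to the closure at each of these levels? What does each change of level do to the number for this one saddle point? And what reaction energy belongs to each level? Unless the sentence names something else, read every energy as electronic energy at B3LYP-D3(BJ)/def2-SVP in the gas phase and every barrier as measured from the reactant at its lowest located minimum.

The shifts come ahead of the barriers themselves, one level at a time. From B3LYP-D3(BJ)/def2-SVP to M06-2X/def2-TZVP//B3LYP-D3(BJ)/def2-SVP the barrier, counted from the reactant at its lowest located minimum, rises by 1.1 kcal/mol; both barriers are in electronic energy in the gas phase. Next in line, from B3LYP-D3(BJ)/def2-SVP to ωB97X-D/6-311+G(d,p)//B3LYP-D3(BJ)/def2-SVP the barrier, counted from the reactant at its lowest located minimum, moves by 0.1 kcal/mol: the two values count as about the same; both barriers are in electronic energy in the gas phase. For the closure itself, with the saddle point and the minima on both sides kept as optimised at B3LYP-D3(BJ)/def2-SVP, the barrier in electronic energy above the reactant at its lowest located minimum in the gas phase comes to 1.2 kcal/mol at B3LYP-D3(BJ)/def2-SVP, 2.3 kcal/mol at M06-2X/def2-TZVP and 1.3 kcal/mol at ωB97X-D/6-311+G(d,p).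

Now the whole step, from the open chain to the finished ring. The closure carries a reaction energy of -40.0 kcal/mol at B3LYP-D3(BJ)/def2-SVP in the gas phase, in electronic energy, between the reactant and the product, each at its lowest located minimum. Next comes a reaction energy of -45.4 kcal/mol at M06-2X/def2-TZVP//B3LYP-D3(BJ)/def2-SVP in the gas phase, in electronic energy, between the reactant and the product, each at its lowest located minimum. The third value is a reaction energy of -45.2 kcal/mol at ωB97X-D/6-311+G(d,p)//B3LYP-D3(BJ)/def2-SVP in the gas phase, in electronic energy, between the reactant and the product, each at its lowest located minimum.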